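Take the groups at the reacting ends first, as you read them off `CC/[CH:2]=[CH:7]/C(=[OH+])/[CH:9]=[CH:3]/F>>CC[C@@H:2]1[CH+:7]C(O)=[CH:9][C@H:3]1F`: an ethyl group sits on one end and a fluorine on the other. The step drawn here, read from left to right, is a Nazarov cyclisation.

Which atom bears what? C2 carries the ethyl group and one hydrogen, and a double bond joins it to C7. C3 carries the fluorine and one hydrogen, and a double bond joins it to C9. What lies between these two double bonds? C7 and C9 each bear one hydrogen, and both are attached to one central carbon. That central carbon holds the oxygen through a double bond. The oxygen bears a hydrogen and the positive charge of the cation. You are looking, then, at an open chain of five carbons: C2, C7, the central carbon, C9 and C3.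

Which bonds must change? The two ends of the chain are joined: C2-C3 forms, and it is the one new bond of the step. C2-C7 drops to a single bond. C9-C3 drops to a single bond. No bond breaks.

And what is new in the product? The chain has closed to a ring of five carbons. C2 and C3 are now neighbouring stereocentres in that ring, each keeping its substituent and its hydrogen. The central carbon bears a hydroxyl group and has a double bond to C9, and the positive charge stands on C7.

Barriers from the reactant at its lowest located minimum, in electronic energy, in the gas phase, on geometries optimised at B3LYP-D3(BJ)/def2-SVP. At B3LYP-D3(BJ)/def2-SVP this step's barrier is 26.2 kcal/mol, at ωB97M-V/def2-TZVP 23.2 kcal/mol: a move by -3.0 kcal/mol. Eight of ten of the 133 steps of its class computed alike show a move between -3.5 kcal/mol and +0.5 kcal/mol, with a median of -1.3 kcal/mol: this step lies inside that span. Add the class's median to a barrier at B3LYP-D3(BJ)/def2-SVP: in eight of ten or more of these steps the sum lay within 2.2 kcal/mol of the barrier at ωB97M-V/def2-TZVP; on a next step of the class allow for as much. This step's own sum, 24.9 kcal/mol, misses its barrier at ωB97M-V/def2-TZVP by 1.7 kcal/mol: within the allowance; taken as it is, the barrier at B3LYP-D3(BJ)/def2-SVP misses that at ωB97M-V/def2-TZVP by 3.0 kcal/mol; this step is itself among the 133 steps counted.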